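The forecaster saw the structures, the bonds that change, the level and the medium, and it saw no number from the calculation. Drawn out, the reaction is `C[Si](C)(C)C/[N:6]=[CH:7]/[CH:8]=[CH:5]\[O:2][C:3](C)=O>>C[Si](C)(C)C[N:6]([C:3](C)=O)/[CH:7]=[CH:8]\[CH:5]=[O:2]`. As drawn, from left to right, this step is a 1,5-shift of an acyl group from oxygen to nitrogen.

Reading the drawing is plain work. N6 carries the trimethylsilylmethyl group and is double-bonded to C7. C7, C8 and C5 link N6 to O2, and O2 carries the acetyl group through C3. N6-C3 forms and O2-C3 breaks. In the same step C7-C8 and C5-O2 rise to double bonds, and N6-C7 and C8-C5 drop to single bonds.

The forecaster reasoned that the lone pair on N6 would add to C3 as O2 departed. It reasoned that the electrons left on O2 would flow back along the chain to N6. The forecaster judged that the silylmethyl group would make N6 a better nucleophile and that the acetyl carbonyl would be a good acceptor. It expected that one concerted event would keep the barrier below that of an addition to an ester between two molecules, and it reasoned that bending the chain into a ring would push the barrier up. The forecaster thought that both partial bonds at the transition state would be substantial. The forecaster reasoned that a step releasing energy should lean toward the reactant side, but it judged that two substantial partial bonds would put the transition state in the centre.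

Now to the calculation. For the energies, barriers are counted from the reactant at its lowest located minimum; unless something else is named they are given in electronic energy with zero-point energy, in the gas phase, at ωB97M-V/def2-TZVP//B3LYP-D3(BJ)/def2-SVP. The climb comes out as a barrier of 10.3 kcal/mol in electronic energy with zero-point energy above the reactant at its lowest located minimum at ωB97M-V/def2-TZVP//B3LYP-D3(BJ)/def2-SVP in the gas phase. The blind forecast of 26.0 kcal/mol for the barrier in electronic energy with zero-point energy above the reactant at its lowest located minimum at ωB97M-V/def2-TZVP//B3LYP-D3(BJ)/def2-SVP in the gas phase was 15.7 kcal/mol too high. The step as a whole comes with a -6.3 kcal/mol reaction energy in electronic energy with zero-point energy between the separate, relaxed molecules of the two sides at ωB97M-V/def2-TZVP//B3LYP-D3(BJ)/def2-SVP in the gas phase.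

The path runs in one stage, through a saddle point with a single imaginary frequency of 315i cm-1. In that motion, N6-C3 makes up 85% of the stretching of the two forming and breaking bonds in the imaginary mode, and O2-C3 makes up 15% of the stretching of the two forming and breaking bonds in the imaginary mode.

Next come the distances at the two reacting bonds. On the nitrogen side the path has N6-C3 at 1.45 Å at the product end of the path and N6-C3 at 1.86 Å at the transition state. The forecast of 1.98 Å for N6-C3 was 0.12 Å too long, which counts as a hit. On the oxygen side the optimised structures have O2-C3 at 1.37 Å at the reactant end of the path and O2-C3 at 1.53 Å at the transition state. The forecast of 1.80 Å for O2-C3 was 0.27 Å too long.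

Distances alone leave open how far each bond has changed. Here by bond order is meant the Wiberg bond order in the IAO basis, by charge the IAO charge, at B3LYP-D3(BJ)/def2-SVP. The two reacting bonds show an N6-C3 bond order of 0.46 at the transition state and an O2-C3 bond order of 0.72. Along the chain the saddle point has a C7-C8 bond order of 1.21 and a C5-O2 bond order of 1.22. The remaining two chain bonds have an N6-C7 bond order of 1.67 and a C8-C5 bond order of 1.59. Measured against the two ends of the path, N6-C3 has covered 47% of the way to its product bond order, and O2-C3 has covered 29% of the way to its product bond order. The calculation also gives a synchronicity of 0.76 at the transition state. On average the two forming and breaking bonds stand at 38% of their change in bond order at the transition state. The blind forecast that the transition state would be central does not hold: the transition state is early.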